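`[CH2:8]=[N+:7]=[N-:1].CC[C:2](C)=[S:9]`

Five atoms make up the ring in which the bonds change here: C8, N7, N1, C2 and S9. Three of them come from one partner and two from the other. The whole thing as drawn: `[CH2:8]=[N+:7]=[N-:1].CC[C:2](C)=[S:9]>>CC[C@@:2]1(C)[N:1]=[N:7][CH2:8][S:9]1`. As drawn, from left to right, this step is a 1,3-dipolar cycloaddition of a diazo compound to a thiocarbonyl group.

Take the partners one at a time. In `[CH2:8]=[N+:7]=[N-:1]` the chain runs C8, N7, N1: C8 is a methylene end, N7 carries the formal plus charge, N1 carries the formal minus charge, and both links are drawn double. In `CC[C:2](C)=[S:9]` S9 is double-bonded to C2, and C2 also holds a methyl group and an ethyl group.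

The drawn product is `CC[C@@:2]1(C)[N:1]=[N:7][CH2:8][S:9]1`. Walk round its ring: C2 to N1, N1 double to N7, N7 to C8, C8 to S9, S9 back to C2. No formal charge is left anywhere in it. Two bonds form: C8-S9 joins the methylene end to sulfur, and N1-C2 joins the terminal nitrogen to the former thiocarbonyl carbon. C8-N7 drops to a single bond, and S9-C2 drops to a single bond. C2 now has four different neighbours: S9, N1, the methyl group and the ethyl group.

Bookkeeping before the path. Barriers are counted from the complex of the two partners; unless something else is named they are given in electronic energy, in the gas phase, at B3LYP-D3(BJ)/def2-SVP. By bond order is meant the Wiberg bond order in the IAO basis, by charge the IAO charge.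

Now the path, watching the two new contacts. Where do C8-S9 and N1-C2 stand near the beginning of the stretch? At 2% of the stretch of the path in which the bonds change the electronic energy at B3LYP-D3(BJ)/def2-SVP in the gas phase is 2.7 kcal/mol above the complex of the two partners, with C8-S9 at 2.90 Å (bond order 0.07), N1-C2 at 2.65 Å (0.07).

Where on the way does the transition state lie? The transition state comes at 41% of the stretch of the path in which the bonds change. How far have the bond changes come at that point? Judged by how far the bond changes have come at the transition state, 30% on average (under 40% early, over 60% late), the transition state is early; the per cent of the stretch says where it lies on the way, which is another measure. How high does it stand above the two partners in their complex? The calculation finds a barrier in electronic energy above the complex of the two partners at B3LYP-D3(BJ)/def2-SVP in the gas phase that comes to 8.2 kcal/mol. Beside it stands a barrier in electronic energy above the complex of the two partners at ωB97M-V/def2-TZVP//B3LYP-D3(BJ)/def2-SVP in the gas phase that comes to 10.0 kcal/mol. Along the path the bonds change in one stage.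

What do C8-S9 and N1-C2 look like further along, past the transition state? At 75% of the stretch of the path in which the bonds change the electronic energy at B3LYP-D3(BJ)/def2-SVP in the gas phase is 5.5 kcal/mol below the complex of the two partners, with C8-S9 at 2.12 Å (bond order 0.78), N1-C2 at 1.86 Å (0.70). Careful here: the point at 75% of that stretch is not the path's end: its energy stands 19.9 kcal/mol above the minimum at the product end of the path. The step carries a reaction energy of -25.4 kcal/mol in electronic energy between the minima at the two ends of the path at B3LYP-D3(BJ)/def2-SVP in the gas phase.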